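A forecaster with only the drawing would see the structures, the bonds that change, the level and the medium, and would see no number of the calculation. The reaction as drawn is `C[S:5][O:9][C:4]1([C:1]#[C:8]C(F)F)CCCC1>>C[S@:5](=[O:9])[C:8](C(F)F)=[C:1]=[C:4]1CCCC1`. The step drawn here, read from left to right, is a [2,3]-sigmatropic rearrangement of a propargylic sulfenate to an allenyl sulfoxide.

On the left, a methyl group sits on S5, S5 is bonded to O9, and O9 is bonded to C4. C4 is a member of a cyclopentane ring and also carries C1, which is triply bonded to C8, and C8 bears the difluoromethyl group. On the right, S5 is bonded to C8 and doubly bonded to O9, while C8, C1 and C4 form a chain of two cumulated double bonds, with C4 still in its ring. As drawn, C8-S5 forms and C4-O9 breaks. C8-C1 goes from a triple bond to a double bond, and C1-C4 rises to a double bond. The reacting atoms S5, O9, C4, C1 and C8 form a ring of five atoms at the transition state.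

The forecaster reasoned that these atoms would shift in one coupled event with no charged intermediate. The forecaster thought that the fully substituted C4 would weaken the breaking carbon-oxygen bond. The small methyl group should let the sulfur lone pair reach C8 easily. The forecaster argued that the difluoromethyl group would make C8 the more electrophilic alkyne end (probably a mistake, as such a group usually makes the far carbon, C1, the more electrophilic one) and would lower the barrier. A strong sulfur-oxygen double bond should make the overall step strongly downhill. The forecaster inferred its figure for the barrier from these points. Cleavage at a tertiary centre was expected to run ahead, so C4-O9 should be stretched well beyond a normal single bond. The long, soft C8-S5 contact should be still far from formed. The forecaster pictured one bond partly broken and the other partly formed, and it judged the transition state central.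

The energies come next: unless the sentence names something else, read every energy as free energy (harmonic, 1 atm) at ωB97M-V/def2-TZVP on geometries from B3LYP-D3(BJ)/def2-SVP in the gas phase and every barrier as measured from the reactant at its lowest located minimum. The calculation gives a barrier of 16.7 kcal/mol in free energy (harmonic, 1 atm) above the reactant at its lowest located minimum at ωB97M-V/def2-TZVP//B3LYP-D3(BJ)/def2-SVP in the gas phase. The blind forecast of 17.0 kcal/mol for the barrier in free energy (harmonic, 1 atm) above the reactant at its lowest located minimum at ωB97M-V/def2-TZVP//B3LYP-D3(BJ)/def2-SVP in the gas phase turned out 0.3 kcal/mol too high, which counts as a hit. The balance of the whole step is a -4.1 kcal/mol reaction energy in free energy (harmonic, 1 atm) between the reactant and the product, each at its lowest located minimum at ωB97M-V/def2-TZVP//B3LYP-D3(BJ)/def2-SVP in the gas phase.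

The geometry of the new bond is the next question. The product carries C8-S5 measuring 1.88 Å at the product end of the path, and the optimised transition state has C8-S5 measuring 2.23 Å at the transition state. The forecast of 2.55 Å for C8-S5 turned out 0.32 Å too long. The breaking bond starts the path with C4-O9 measuring 1.44 Å at the reactant end of the path, and the transition state shows C4-O9 measuring 1.76 Å at the transition state. The forecast of 2.00 Å for C4-O9 turned out 0.24 Å too long.

Electronic measures describe the same structure. The charges are IAO charges and the bond orders are of Wiberg's kind, in the IAO basis, at B3LYP-D3(BJ)/def2-SVP. Sulfur starts from 0.32 e on S5 at the reactant end of the path and reaches 0.68 e on S5 at the transition state. Oxygen, for its part, starts from -0.51 e on O9 at the reactant end of the path and reaches -0.64 e on O9 at the transition state. The two drawn bonds in the ring show a bond order of 0.42 for C8-S5 and a bond order of 0.56 for C4-O9. The other three ring bonds carry a bond order of 1.26 for C1-C4, a bond order of 1.05 for O9-S5 and a bond order of 2.28 for C8-C1. Along the path the bonds change in one stage. How far have the bonds come? C8-S5 stands at 55% of its change in bond order at the transition state, and C4-O9 stands at 39% of its change in bond order. By this measure, the guess that C4-O9 cleavage would run ahead does not hold. The two forming and breaking bonds have made 47% of their change in bond order on average. The blind forecast that the transition state would be central holds: this is a central transition state.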